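Only the drawn structures, the bonds that change, the level, the medium and the question lay before the forecaster. No calculated number lay before it. What can be read from that much? The reaction as drawn is `CC(C)(C)[CH:5]=[N+:4]=[N-:8].COC(=O)C[C:3]#[CH:7]>>COC(=O)C[C:3]1=[CH:7][N:8]=[N:4][C@@H:5]1C(C)(C)C`. As drawn, from left to right, this step is a 1,3-dipolar cycloaddition of a diazo compound to an alkyne. Partner A is `CC(C)(C)[CH:5]=[N+:4]=[N-:8]`, which bears N4, C5 and N8, and partner B is `[CH:7]#[C:3]CC(=O)OC`, which bears C3 and C7. In the drawing, C5 bears a tert-butyl group and one hydrogen, and C3 bears a methylene that leads to the methyl ester. C7 is the alkyne carbon with a hydrogen on it. Two bonds form, C5-C3 and N8-C7, and these close a five-membered ring of C3, C7, N8, N4 and C5. In the product, C3 and C7 are joined by a double bond, and so are N4 and N8, while N4-C5 has dropped from a double to a single bond.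

How high should the barrier be, then? The forecaster reasoned that the tert-butyl group on C5 would raise the barrier. It expected no strong electronic pull from the ester group behind its methylene. It thought the alkyl group on C5 would help a little by making that carbon more nucleophilic. From these points it guessed a figure for the barrier. The forecaster argued that the step would be strongly exothermic and that its transition state should come early. It expected both forming bonds to be still long there and far from their lengths in the ring. It also expected the tert-butyl group to hold back the bond at C5, and it guessed a distance for each forming bond.

What does the calculation say to each of these? The barrier comes first, and a barrier means nothing until its zero is named. Unless the sentence names something else, read every energy as enthalpy at ωB97M-V/def2-TZVP on geometries from B3LYP-D3(BJ)/def2-SVP in the gas phase and every barrier as measured from the complex of the two partners. Does the height depend on the method? Answering that takes one fixed set of structures and several methods. Keeping the structures of the saddle point and of the minima on both sides as B3LYP-D3(BJ)/def2-SVP gave them, the barrier in enthalpy above the complex of the two partners in the gas phase is 16.8 kcal/mol at B3LYP-D3(BJ)/def2-SVP, 18.2 kcal/mol at B3LYP-D3(BJ)/def2-TZVP, 19.1 kcal/mol at M06-2X/6-311+G(d,p), 19.1 kcal/mol at ωB97X-D/def2-SVP and 19.1 kcal/mol at ωB97M-V/def2-TZVP. The blind forecast of 17.0 kcal/mol for the barrier in enthalpy above the complex of the two partners at ωB97M-V/def2-TZVP//B3LYP-D3(BJ)/def2-SVP in the gas phase was 2.1 kcal/mol too low.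

What lies between the two ends of the path, and how far apart are they in energy? The path runs in one stage. The calculation assigns the step a -52.0 kcal/mol reaction energy in enthalpy between the minima at the two ends of the path at ωB97M-V/def2-TZVP//B3LYP-D3(BJ)/def2-SVP in the gas phase.

Distances come next, one forming bond at a time. The optimised saddle point has a C5-C3 distance of 2.31 Å at the transition state. The forecast of 2.30 Å for C5-C3 was 0.01 Å too short, which counts as a hit. On the nitrogen side of the ring stands an N8-C7 distance of 2.27 Å. The forecast of 2.40 Å for N8-C7 was 0.13 Å too long, which counts as a hit. A distance says little without its end point. The product end supplies a C5-C3 distance of 1.50 Å at the product end of the path and an N8-C7 distance of 1.42 Å.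

Has charge moved between the partners by then? The frontier orbitals are the place to begin. The gap from the HOMO of partner B to the LUMO of partner A at B3LYP-D3(BJ)/def2-SVP, 6.1 eV, is larger than the gap from the HOMO of partner A to the LUMO of partner B at B3LYP-D3(BJ)/def2-SVP, 5.6 eV. Reading charges and bonds at all requires a definition. By bond order is meant the Wiberg bond order in the IAO basis, by charge the IAO charge, at B3LYP-D3(BJ)/def2-SVP. Partner A has given up 0.11 e of charge at the transition state, and partner B has taken up 0.11 e of charge at the transition state.

One question remains: how much of each new bond exists at the saddle point? The bond order of C5-C3 at the transition state, 0.29, and that of N8-C7, 0.27, are about the same. The calculation assigns a synchronicity of 0.91 at the transition state. The bonds already present in the partners need checking as well, and the structure has a C3-C7 bond order of 2.56 at the transition state and an N4-N8 bond order of 2.28. Measured against the whole path, C5-C3 has made 29% of its change in bond order, and N8-C7 has made 24% of its change in bond order. The two forming bonds have made 26% of their change in bond order on average. The blind forecast that the transition state would be early holds: the transition state is early.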